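Take the step `O=[N+]([O-])c1ccc(-c2ccc(-[c:6]3[o:8][c:3](=O)[s:7][n:2]3)cc2)cc1>>O=[C:3]=[O:8].O=[N+]([O-])c1ccc(-c2ccc([C:6]#[N+:2][S-:7])cc2)cc1`: the two bonds that must break are C6-O8 and S7-C3. No new bond between separate atoms is drawn. The reactant carries a five-membered ring, and the drawing takes that ring apart. C3-O8 rises to a double bond in the carbon dioxide, and C6-N2 is drawn as a triple bond in the other product. The step drawn here, read from left to right, is a loss of carbon dioxide from a 1,3,4-oxathiazol-2-one to a nitrile sulfide.

What has to be known here? First, how high the saddle point between the ring and the two products stands. Second, what exactly is meant when somebody quotes "the barrier", a word that covers several numbers for one saddle point. A figure is worth little until its terms are fixed. To fix them, the level is ωB97M-V/def2-TZVP//B3LYP-D3(BJ)/def2-SVP in the gas phase and the energies are given in electronic energy, unless something else is named; a barrier is counted from the reactant at its lowest located minimum.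

On those terms the calculation places the saddle point at a 42.1 kcal/mol barrier in electronic energy above the reactant at its lowest located minimum at ωB97M-V/def2-TZVP//B3LYP-D3(BJ)/def2-SVP in the gas phase. Is a bare electronic energy the right quantity to quote? The first correction to ask about is the zero-point energy. With it there stands a 40.0 kcal/mol barrier in electronic energy with zero-point energy above the reactant at its lowest located minimum at ωB97M-V/def2-TZVP//B3LYP-D3(BJ)/def2-SVP in the gas phase. And the enthalpy? Here the calculation has a 40.6 kcal/mol barrier in enthalpy above the reactant at its lowest located minimum at ωB97M-V/def2-TZVP//B3LYP-D3(BJ)/def2-SVP in the gas phase.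

The next quantity is the difference between the saddle point and the reactant once heat and entropy at a given temperature are both reckoned in, and it is the quantity that enters a rate. For this kind of energy the figure is a 38.8 kcal/mol barrier in free energy (harmonic, 1 atm) above the reactant at its lowest located minimum at ωB97M-V/def2-TZVP//B3LYP-D3(BJ)/def2-SVP in the gas phase. What does the handling of the low modes do? The answer is a 39.2 kcal/mol barrier in free energy (low modes after Grimme, 1 atm) above the reactant at its lowest located minimum at ωB97M-V/def2-TZVP//B3LYP-D3(BJ)/def2-SVP in the gas phase. And the standard state? The two treatments then give a 38.8 kcal/mol barrier in free energy (harmonic, 1 M) above the reactant at its lowest located minimum at ωB97M-V/def2-TZVP//B3LYP-D3(BJ)/def2-SVP in the gas phase and a 39.2 kcal/mol barrier in free energy (low modes after Grimme, 1 M) above the reactant at its lowest located minimum at ωB97M-V/def2-TZVP//B3LYP-D3(BJ)/def2-SVP in the gas phase.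

From where is all this counted? The reactant is one molecule, with no partner and no complex to serve as a zero. The path does begin at a minimum of its own, though, and that starting point needs checking as well. Counted from there, the calculation has a 42.1 kcal/mol barrier in electronic energy above the minimum at the reactant end of the path at ωB97M-V/def2-TZVP//B3LYP-D3(BJ)/def2-SVP in the gas phase.

Where does the step lead? The step has a reaction energy of 17.8 kcal/mol in electronic energy between the minima at the two ends of the path at ωB97M-V/def2-TZVP//B3LYP-D3(BJ)/def2-SVP in the gas phase. It also has a reaction energy of 8.6 kcal/mol in electronic energy between the minima at the two ends of the path at B3LYP-D3(BJ)/def2-SVP in the gas phase.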